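The forecaster could see the two drawn structures, the list of bonds that change, and the method to be used; it could see no energy, no length and no bond order from the calculation. The reactant `C[c:1]1[nH][c:5](N)[n:8][c:3]1N` is a five-membered ring of three carbons and two nitrogens. C1 bears a methyl group, C5 and C3 each bear an amino group, and the ring nitrogen that carries a hydrogen stands between C1 and C5. The product `C[C:1]12N[C:5]1(N)[N:8]=[C:3]2N` holds a bond across that ring: C5-C1 forms. With it a three-membered ring appears, made of C1, the nitrogen bearing hydrogen and C5, fused to a four-membered ring of C1, C5, N8 and C3. In the product as drawn, the only double bond left in the skeleton joins C3 and N8, and both C1 and C5 carry four single bonds.

From these structures the forecaster reasoned that the step should be costly. It reasoned that the cyclic conjugation of the reactant would be given up and that two small rings would have to be built in exchange. The forecaster thought that the amino groups and the methyl group would support the flat conjugated ring, and that this support would be switched off once C1 and C5 became tetrahedral. The amino group on C3 could still conjugate with the new imine, the forecaster argued, but it thought that this would weigh little against the cost. The forecaster expected the barrier to stay under that of the like closure in a larger all-carbon ring, since it judged the present ring to have less to give up. From the cost of the product the forecaster inferred a late transition state, and it expected the new bond there to be closer to a single bond than to the cross-ring distance of the reactant.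

The calculation locates one saddle point for the closure, with a single imaginary frequency of 487i cm-1, and the path has a single stage. The geometry comes next. The calculation gives C5-C1 at 1.76 Å at the transition state and C5-C1 at 1.49 Å at the product end of the path. For the electronic side a convention is needed: by bond order is meant the Wiberg bond order in the IAO basis, by charge the IAO charge, at B3LYP-D3(BJ)/def2-SVP. The calculation gives a C5-C1 bond order of 0.49 at the transition state, and C5-C1 has made 50% of its change in bond order. The other ring bonds on the list appear at the same point with a C3-C1 bond order of 1.08, a C3-N8 bond order of 1.47 and a C5-N8 bond order of 0.99. The charges of the two carbons that join come next. At the start the calculation finds C1 with a charge of -0.04 e at the reactant end of the path and C5 with a charge of 0.30 e. At the saddle point it finds C1 with a charge of -0.14 e at the transition state and C5 with a charge of 0.43 e.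

The question of height remains. For what comes now, energies are given in electronic energy at ωB97M-V/def2-TZVP//B3LYP-D3(BJ)/def2-SVP in the gas phase, unless something else is named, and a barrier is counted from the minimum at the reactant end of the path. The calculation gives a barrier of 77.5 kcal/mol in electronic energy above the minimum at the reactant end of the path at ωB97M-V/def2-TZVP//B3LYP-D3(BJ)/def2-SVP in the gas phase. For the whole step it gives a reaction energy of 66.7 kcal/mol in electronic energy between the minima at the two ends of the path at ωB97M-V/def2-TZVP//B3LYP-D3(BJ)/def2-SVP in the gas phase.

The guesses can now be taken one at a time. On the height of the saddle point, the blind forecast of 78.0 kcal/mol for the barrier in electronic energy above the minimum at the reactant end of the path at ωB97M-V/def2-TZVP//B3LYP-D3(BJ)/def2-SVP in the gas phase came out 0.5 kcal/mol too high, which counts as a hit. On the new bond, the blind forecast of 1.90 Å for C5-C1 at the transition state came out 0.14 Å too long, which counts as a hit. On the place of the saddle point along the path, the blind forecast that the transition state would be late does not hold: this is a central transition state.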